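Bonds to make and break, with the labels of `C[C:7](=[O:9])[O:8][C@@H:6](c1ccc(C#N)cc1)[CH3:2]>>C[C:7]([OH:9])=[O:8].N#Cc1ccc([CH:6]=[CH2:2])cc1`: H2-O9 forms, and H2-C2 and C6-O8 break.

As drawn, from left to right, this step is an ester pyrolysis (syn elimination of an acid from a carboxylic or carbonic ester).

The reactant `C[C:7](=[O:9])[O:8][C@H:6]([CH3:2])c1ccc(C#N)cc1` is an acetate ester. Its acyl carbon is C7, which carries a methyl group, the carbonyl oxygen O9 and the ester oxygen O8. O8 links C7 to C6, and C6 is the one stereocentre of the molecule, drawn with a defined configuration. C6 bears one hydrogen, the methyl carbon C2 and a benzene ring of six carbons. That ring has a cyano group at the position para to C6. C2 carries three hydrogens, and H2 is one of them. The chain from O9 to H2 runs through C7, O8, C6 and C2. At the saddle point the reacting atoms form a ring of six atoms: H2, O9, C7, O8, C6 and C2. The methyl group on C7, the benzene ring and the cyano group hold no bond that changes.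

Two products leave: acetic acid `C[C:7](=[O:8])[OH:9]` and the styrene `[CH2:2]=[CH:6]c1ccc(C#N)cc1`. In the acid, O9 now bears the former H2, C7-O9 drops to a single bond, and O8-C7 rises to a double bond. In the styrene, C2-C6 rises to a double bond, C6 bears its hydrogen and the benzene ring, and C2 is a methylene end.

Gas phase, electronic energies, barriers from the reactant at its lowest located minimum; the geometries come from B3LYP-D3(BJ)/def2-SVP. This step's barrier is 44.4 kcal/mol at B3LYP-D3(BJ)/def2-SVP and 43.1 kcal/mol at B3LYP-D3(BJ)/def2-TZVP: it moves by -1.3 kcal/mol. Of its class 151 steps are computed alike: for them that move has a median of -1.1 kcal/mol, and eight of ten lie between -1.7 kcal/mol and 0.0 kcal/mol: this step lies inside that span. For a next step of this class computed alike: add the class's median to the barrier at B3LYP-D3(BJ)/def2-SVP and allow for 1.1 kcal/mol: in eight of ten or more of these steps the sum lay that near the barrier at B3LYP-D3(BJ)/def2-TZVP. On this step itself 44.4 kcal/mol with the median added gives 43.3 kcal/mol, 0.2 kcal/mol from the 43.1 kcal/mol at B3LYP-D3(BJ)/def2-TZVP: within that allowance; with nothing added the two barriers lie 1.3 kcal/mol apart; this step is itself among the 151 steps counted. With the geometries unchanged, a better level, ωB97M-V/def2-TZVP, gives this step a barrier of 50.7 kcal/mol.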